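The diene `[CH2:5]=[CH:7][C:1](=[CH2:9])C` carries a methyl group on C1, the inner carbon next to the methylene end C9; its other methylene end is C5, joined to C7. The partner `O=C1[CH:2]=[CH:4]C(=O)C(F)=C1` is a six-membered ring with two carbonyl groups and two ring double bonds. One of these bears a fluorine. The other, C4-C2, bears only hydrogens, and each of its carbons sits next to a carbonyl group; C4 is next to the carbonyl that adjoins the fluorinated carbon.

Which bonds must change? C5-C4 forms and C9-C2 forms. C5-C7, C1-C9 and C4-C2 each drop to a single bond, and C7-C1 rises to a double bond. The reacting atoms form a ring of six at the endo transition state, and the product is `CC1=CC[C@H]2C(=O)C(F)=CC(=O)[C@H]2C1`.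

How high is the saddle point? A convention is needed before anything is quoted: unless something else is named, an energy here is an electronic energy at ωB97M-V/def2-TZVP on geometries from B3LYP-D3(BJ)/def2-SVP in the gas phase, and a barrier is counted from the separated molecules. With that settled, the climb comes out as a barrier of 12.1 kcal/mol in electronic energy above the separated molecules at ωB97M-V/def2-TZVP//B3LYP-D3(BJ)/def2-SVP in the gas phase.

What does the zero-point energy do to it? The same saddle point then shows a barrier of 13.7 kcal/mol in electronic energy with zero-point energy above the separated molecules at ωB97M-V/def2-TZVP//B3LYP-D3(BJ)/def2-SVP in the gas phase.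

And the enthalpy? Here the calculation finds a barrier of 13.0 kcal/mol in enthalpy above the separated molecules at ωB97M-V/def2-TZVP//B3LYP-D3(BJ)/def2-SVP in the gas phase.

What is the free energy of activation? The harmonic treatment yields a barrier of 27.1 kcal/mol in free energy (harmonic, 1 atm) above the separated molecules at ωB97M-V/def2-TZVP//B3LYP-D3(BJ)/def2-SVP in the gas phase.

Does the handling of the low modes matter? With it changed, the result is a barrier of 27.7 kcal/mol in free energy (low modes after Grimme, 1 atm) above the separated molecules at ωB97M-V/def2-TZVP//B3LYP-D3(BJ)/def2-SVP in the gas phase.

Which standard state is meant? For a dissolved species the standard state of a free energy is a concentration of one mole per litre, whereas for a gas it is a pressure of one atmosphere. In that other standard state the harmonic value is a barrier of 25.2 kcal/mol in free energy (harmonic, 1 M) above the separated molecules at ωB97M-V/def2-TZVP//B3LYP-D3(BJ)/def2-SVP in the gas phase.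

From where is the count taken? The two partners can meet in a complex ahead of the saddle point, and this complex is a starting point of its own. Counted from it, the computed value is a barrier of 15.4 kcal/mol in electronic energy above the complex of the two partners at ωB97M-V/def2-TZVP//B3LYP-D3(BJ)/def2-SVP in the gas phase.

What is the free energy from the same complex? The step has a barrier of 19.7 kcal/mol in free energy (harmonic, 1 atm) above the complex of the two partners at ωB97M-V/def2-TZVP//B3LYP-D3(BJ)/def2-SVP in the gas phase.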